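Student: I have this step in front of me, `[CH:7]#[N+:2][O-:5].C1CC[C:4](=[S:1])CC1>>C1CC[C:4]2(CC1)[O:5][N:2]=[CH:7][S:1]2`, and I cannot see how to think it through: which partner gives electrons, and how hard is the step?

Tutor: Let us begin with the frontier orbitals of the two molecules, and name them as we go. Partner A is `[CH:7]#[N+:2][O-:5]`, which bears N2, O5 and C7, and partner B is `[S:1]=[C:4]1CCCCC1`, which bears S1 and C4. Partner A brings the HOMO of partner A at -7.5 eV at B3LYP-D3(BJ)/def2-SVP and the LUMO of partner A at 0.3 eV at B3LYP-D3(BJ)/def2-SVP. Partner B brings the HOMO of partner B at -5.7 eV at B3LYP-D3(BJ)/def2-SVP and the LUMO of partner B at -1.8 eV at B3LYP-D3(BJ)/def2-SVP. Now pair each HOMO with the LUMO of the other molecule. Which pairing has the narrower gap? The gap from the HOMO of partner A to the LUMO of partner B at B3LYP-D3(BJ)/def2-SVP, 5.7 eV, is smaller than the gap from the HOMO of partner B to the LUMO of partner A at B3LYP-D3(BJ)/def2-SVP, 6.1 eV. Keep that in mind, and we will come back to the electrons once we have the structure of the saddle point.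

Next, look at the drawing. As drawn, from left to right, this step is a 1,3-dipolar cycloaddition of a nitrile oxide to a thiocarbonyl group. In partner A, C7 carries one hydrogen and a triple bond to N2. N2 bears the formal plus charge and O5 the formal minus charge. In partner B, C4 belongs to a six-membered carbon ring and is double-bonded to S1. Its only other neighbours are two ring methylene groups. The product holds a five-membered ring made of C4, O5, N2, C7 and S1. Two bonds form, C7-S1 and O5-C4. S1-C4 drops to a single bond, and C7-N2 is drawn triple on the left and double on the right.

Two questions are open now. How many stages does the path have, and how far has each new bond come at the saddle point? The path has a single stage. The optimised structure has C7-S1 at 2.46 Å and O5-C4 at 2.36 Å at the transition state. In the product we find C7-S1 measuring 1.76 Å at the product end of the path and O5-C4 measuring 1.44 Å.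

For the electronic picture we need one convention: the bond orders are of Wiberg's kind, in the IAO basis and the charges are IAO charges, at B3LYP-D3(BJ)/def2-SVP. The bond order of C7-S1 at the transition state, 0.28, is larger than that of O5-C4, 0.20. C7-S1 has covered 26% of the way to its product bond order at the transition state, and O5-C4 has covered 21% of the way to its product bond order. Taking both new bonds, on average the two forming bonds stand at 23% of their change in bond order. What about the bonds already present in the partners? The saddle point has a C7-N2 bond order of 2.21, an S1-C4 bond order of 1.59 and an N2-O5 bond order of 1.42.

Where does that place the saddle point between reactant and product? The saddle point is early. Now back to your question on the electrons. The calculation has a net charge of 0.00 e on partner A at the transition state and a net charge of 0.00 e on partner B at the transition state.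

That leaves the energies, and here is the convention for them: the level is ωB97M-V/def2-TZVP//B3LYP-D3(BJ)/def2-SVP in the gas phase and the energies are given in enthalpy, unless something else is named; a barrier is counted from the complex of the two partners. How high is the climb? The calculation gives a 9.8 kcal/mol barrier in enthalpy above the complex of the two partners at ωB97M-V/def2-TZVP//B3LYP-D3(BJ)/def2-SVP in the gas phase. Where does the step end? At the product, `C1=NOC2(CCCCC2)S1`, we arrive at a reaction energy in enthalpy between the minima at the two ends of the path at ωB97M-V/def2-TZVP//B3LYP-D3(BJ)/def2-SVP in the gas phase that comes to -42.5 kcal/mol.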